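`C/[C:5](=[N:1]/[CH:9](C)C)[C:3](C)(C)O`

Two methyl groups and a hydroxyl group sit on C3, two methyl groups and the hydrogen H9 sit on C9, and one methyl group sits on C5, in the reaction `C/[C:5](=[N:1]/[CH:9](C)C)[C:3](C)(C)O>>C[CH:3](C)O.C[C-:5]=[N+:1]=[C:9](C)C`. In this step, as in every member of its class, a carbon-hydrogen bond forms, a carbon-carbon bond breaks, a carbon-hydrogen bond breaks and a carbon-nitrogen single bond becomes a double bond; the members are steps that start from one molecule, all from two public data sets and recomputed here. The sorting looks at the changing bonds and at which of them share an atom, at nothing beyond in the molecule; the members hold up to 10 non-hydrogen atoms. The reactant `C/[C:5](=[N:1]/[CH:9](C)C)[C:3](C)(C)O` is an imine: C5 is double-bonded to N1, and N1 bears C9, the carbon of an isopropyl group that carries H9. C3 is a tertiary alcohol carbon, joined to the imine carbon C5 by the single bond C3-C5. The chain C3, C5, N1, C9 has C3 at one end and C9 at the other, with H9 on C9. One molecule gives two. C3-C5 breaks, and this separates C3 from the imine carbon. C9-H9 breaks and C3-H9 forms, with H9 passing from C9 to C3. C9-N1 rises to a double bond. In `C[CH:3](C)O`, a secondary alcohol, the new C3-H9 bond gives C3 the hydrogen H9 beside its hydroxyl group and two methyl groups. In `C[C-:5]=[N+:1]=[C:9](C)C`, the new double bond joins N1 to C9, which now bears two methyl groups and no hydrogen. N1 carries a formal positive charge and double bonds to both C5 and C9, while C5 carries a formal negative charge and one methyl group. In this class one molecule passes through the saddle point; its barriers here are measured from the minimum at the reactant end of the path, at B3LYP-D3(BJ)/def2-SVP, gas phase, on that level's own geometries and harmonic frequencies. Vibrations keep half a quantum each even at absolute zero: the zero-point energy; its change on the way to the saddle point goes into the barrier. In electronic energy the barrier is 82.2 kcal/mol, with zero-point energy 76.2 kcal/mol: this step's correction comes to -6.0 kcal/mol. The class is counted over 69 steps: their median correction is -5.8 kcal/mol, and four in five of them fall between -6.5 kcal/mol and -4.4 kcal/mol; the step told here lies inside that range. A margin of 1.4 kcal/mol around the electronic barrier less 5.8 kcal/mol took in at least four in five of these steps: keep it for a further step. For this step the median correction gives 76.4 kcal/mol, the computed barrier 76.2 kcal/mol: a gap of 0.2 kcal/mol, inside the margin. B3LYP-D3(BJ)/def2-SVP puts this step's electronic barrier too low: on the same geometries ωB97M-V/def2-TZVP gives 90.5 kcal/mol.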